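Take nothing on trust and start from the drawing. What sits on the reacting atoms? In the ring of `COC(=O)[c:3]1[n:7][cH:4][cH:2][n:5][n:11]1`, C3 carries the ester group and stands between N7 and N11, while C2 carries a hydrogen and stands between C4 and N5. In `C[Se][CH:8]=[CH2:1]`, C8 carries selenium with its methyl group, and C1 is a methylene end. The whole step, as drawn, is `COC(=O)[c:3]1[n:7][cH:4][cH:2][n:5][n:11]1.C[Se][CH:8]=[CH2:1]>>COC(=O)[C@:3]12[N:7]=[CH:4][C@H:2]([N:5]=[N:11]1)[CH2:1][C@H:8]2[Se]C`. As drawn, from left to right, this step is a Diels-Alder reaction of an azine with an alkene. Two bonds form, C3-C8 and C2-C1. In the drawn product C3 holds the ester group, N7, N11 and C8, and C2 holds a hydrogen, C4, N5 and C1. C1 has become a methylene bridge between C2 and C8, and C8 still carries selenium.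

What could one foretell from this alone? The forecaster reasoned that electrons would flow from the selenide toward the ring. It thought the ester group on C3 would pull the same way. The forecaster reasoned that C1 would be the nucleophilic end of the alkene. It expected C3 to be the most electron-poor carbon of the ring. The forecaster reasoned that the ester group would discourage early attack at C3. It therefore expected C2-C1 to change first, and it expected C3-C8 to follow. The forecaster reasoned that selenium would be too weak a donor to carry a discrete zwitterion, so it expected a single stage. The forecaster judged the step moderately easy, but it thought that pairing two unsymmetrical partners would still cost energy. It expected a central transition state.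

Each of these claims needs checking. Unless something else is named, an energy here is an electronic energy at B3LYP-D3(BJ)/def2-SVP in the gas phase, and a barrier is counted from the complex of the two partners. Charges are IAO charges and bond orders are Wiberg bond orders in the IAO basis.

Where does the transition state lie? The transition state lies at 48% of the stretch of the path in which the bonds change. And what do C3-C8 and C2-C1 look like at that place? At 48% of the stretch of the path in which the bonds change the electronic energy at B3LYP-D3(BJ)/def2-SVP in the gas phase is 22.2 kcal/mol above the complex of the two partners, with C3-C8 at 2.32 Å (bond order 0.29), C2-C1 at 2.01 Å (0.48). Which of the two is further along there? At the transition state, C2-C1 is further along than C3-C8. And where does each bond pass the midpoint of its change? C2-C1 reaches half of its change at 48% of the stretch of the path in which the bonds change, and C3-C8 reaches half of its change at 65% of that stretch. Concerning the sequence, the blind forecast that C2-C1 would change before C3-C8 along the path has the numbers leaning its way: they put C2-C1 ahead, though not by enough on every measure for a firm call. On the position of the saddle, the blind forecast that the transition state would be central holds: the two forming bonds have made 41% of their change in bond order at the transition state, on average: by that measure (under 40% early, over 60% late) it is central; where it lies on the way, in per cent of the stretch, is another measure.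

How high is that saddle? The calculation gives a barrier in electronic energy above the complex of the two partners at ωB97M-V/def2-TZVP//B3LYP-D3(BJ)/def2-SVP in the gas phase that comes to 25.1 kcal/mol. Beside it stands a barrier in electronic energy above the complex of the two partners at B3LYP-D3(BJ)/def2-SVP in the gas phase that comes to 22.2 kcal/mol. The blind forecast of 22.0 kcal/mol for the barrier in electronic energy above the complex of the two partners at B3LYP-D3(BJ)/def2-SVP in the gas phase lies 0.2 kcal/mol under the calculated value and counts as a hit.

What remains of the distances C3-C8 and C2-C1 near the far side of the stretch? At 96% of the stretch of the path in which the bonds change the electronic energy at B3LYP-D3(BJ)/def2-SVP in the gas phase is 1.0 kcal/mol below the complex of the two partners, with C3-C8 at 1.77 Å (bond order 0.81), C2-C1 at 1.59 Å (0.93). The point at 96% of that stretch is not the path's end: its energy stands 6.9 kcal/mol above the minimum at the product end of the path. Across the step the calculation records a reaction energy in electronic energy between the minima at the two ends of the path at B3LYP-D3(BJ)/def2-SVP in the gas phase that comes to -7.9 kcal/mol. And the shape of the path as a whole? The blind forecast that the path would run in one stage holds: the path runs in one stage. On the same geometries the more reliable ωB97M-V/def2-TZVP gives this step a reaction energy of -14.3 kcal/mol.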